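`O=[N+]([O-])c1cccc([C:4](CCn2ccnc2)=[O:5])c1.[FeH2:7]<-1<-2(<-[P](C)(CC[NH:6]2CC[P:8]1(C)C)C)<-[C-]#[O+]`

Next to the metal Fe7 sit the hydrides H7a and H7b, in the step drawn here: `O=[N+]([O-])c1cccc([C:4](CCn2ccnc2)=[O:5])c1.[FeH2:7]<-1<-2(<-[P](C)(CC[NH:6]2CC[P:8]1(C)C)C)<-[C-]#[O+]>>[FeH+:7]<-1<-2(<-[C-]#[O+])<-[NH:6](CC[P]1(C)C)CC[P:8]2(C)C.O=[N+]([O-])c1cccc([C@@H:4](CCn2ccnc2)[O-:5])c1`

At the start Fe7 holds carbon monoxide and an amine pincer with two dimethylphosphino arms. Arrows in the drawing mark ligands that give both electrons of the bond. At the start the two drawn molecules form one complex. The partner is a ketone in which C4 and O5 form the carbonyl, with a nitrophenyl ring on C4 and a chain on C4 ending in an imidazole ring.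

The change drawn is a hydride transfer from iron to a carbonyl carbon, which gives an ion pair. In the drawing C4-H7b forms, and Fe7-H7b breaks. The source of both geometries and energies is OrbMol v2 (a neural network potential). The complex was taken as a singlet throughout.

The forecaster had the drawing, the kind of step, the method and a note on the starting form, but no number. The forecaster reasoned that the two hydrides on iron, set across from each other, loosened H7b and made it strongly hydridic, and that the electron-rich phosphine arms added to this while the single carbon monoxide withdrew only a little. It judged the ketone activated as well, since the nitro group on the ring made C4 more electrophilic and eased the charge gathering on O5. It also saw H6 on N6 guiding the carbonyl into place and holding the forming alkoxide by a hydrogen bond, and on these grounds it looked for a low barrier. Against this it weighed the cost of parting charges with nothing around the ions to stabilise them, in a product held mainly by electrostatic attraction and the contact between H6 and O5. It counted the vacant site on iron as eased by the remaining hydride, and the exchange of a carbon-oxygen pi bond for a carbon-hydrogen bond as a gain, yet it still took the step to be mildly uphill. From that it placed the saddle point central to slightly late but geometrically loose, with the iron-hydrogen bond stretched only a little and the new carbon-hydrogen contact still long.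

How high does the step climb, and where does it end? OrbMol v2 imitates ωB97M-V/def2-TZVPD; a small network trained at that level on similar steps corrected its electronic energies. Electronic energies contain no zero-point energy, while a hydrogen moves in this step. The measure is gas-phase electronic energy, from the starting minimum. A 4.0 kcal/mol barrier stands between the start and the saddle point. The start is one located arrangement of the partners, in one conformer, which need not be the lowest. On the barrier the forecaster named 9.0 kcal/mol, which is 5.0 kcal/mol too high. The second minimum sits 1.4 kcal/mol below the first, and the step has a return barrier of 5.4 kcal/mol. The guess for the end minus the start, 3.0 kcal/mol, lay 4.4 kcal/mol too high. The step ends at an ion pair, in which O5 is held by H6 on N6. The drawing omits it, but at the end H7b is still held by Fe7 as well. No bond lengths are given for the start and the end, as too few were checked.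

How far has H7b travelled at the transition state? C4-H7b reads 1.66 Å in the transition structure, and on C4-H7b in the transition state the forecaster named 1.70 Å, which is 0.04 Å too long. Fe7-H7b is 1.66 Å at the saddle point, and the guess of 1.64 Å for Fe7-H7b in the transition structure was 0.02 Å too short. O5···H6 is 1.78 Å at the saddle, and N6-H6 is 1.03 Å at the saddle point. O5-C4 measures 1.24 Å in the transition state. Fe7-H7a is 1.54 Å in the transition state. Fe7-N6 is 2.07 Å at the transition state, and Fe7-P8 measures 2.19 Å at the saddle. The earlier and later steps of the cycle were not calculated.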